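In `Brc1ccc([C:8]([CH:1]=[CH2:9])=[N+:6]=[N-:5])cc1>>Brc1ccc([C:8]2=[CH:1][CH2:9][N:5]=[N:6]2)cc1`, a phenyl ring with a bromine atom para to the chain sits on C8, and the same carbon C8 carries the diazo group and the vinyl group. As drawn, from left to right, this step is a 1,5-electrocyclisation of a vinyldiazo compound to a 3H-pyrazole.

Which atoms make up the reacting chain? It runs C9, C1, C8, N6, N5. C9 is the terminal carbon of the vinyl group and bears two hydrogens. C1 is the inner vinyl carbon; it bears one hydrogen and is joined to C9 by a double bond and to C8 by a single bond. C8 bears the aryl group and no hydrogen. N6 is the inner diazo nitrogen, drawn with a positive formal charge, and N5 is the terminal nitrogen, drawn with a negative formal charge. The bromine stands on the aryl ring, outside the chain.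

Which atoms meet? C9 and N5 are the two ends of this chain of five atoms, and in the reactant they are unbonded.

Which bonds change? One bond forms, C9-N5, and it joins the two ends of the chain. C9-C1 drops to a single bond. C1-C8 rises to a double bond. C8-N6 drops to a single bond. N6 and N5 stay joined, and the bond between them is drawn double in the product.

What is new in the product? The structure `Brc1ccc([C:8]2=[CH:1][CH2:9][N:5]=[N:6]2)cc1` holds a five-membered ring, closed by the new bond from C9 to N5. The aryl group stays on C8 as the ring's substituent, and N6 and N5 carry no formal charge.

In this class one molecule passes through the saddle point; level, geometries and harmonic frequencies: B3LYP-D3(BJ)/def2-SVP, gas phase; both barriers count from the reactant at its lowest located minimum. The energy that vibrations keep at absolute zero, the zero-point energy, differs between starting point and saddle point: that difference is added. This reaction's barrier: 23.7 kcal/mol in electronic energy, 22.8 kcal/mol with zero-point energy; the correction is -0.9 kcal/mol. 57 reactions of the class are counted: their median correction is -1.0 kcal/mol, and four of five run from -1.2 kcal/mol to -0.8 kcal/mol. What to try on a further reaction of the class: take off 1.0 kcal/mol, allow a margin of 0.2 kcal/mol; at least four cases in five stayed inside that. Here: 23.7 kcal/mol less 1.0 kcal/mol leaves 22.7 kcal/mol, against 22.8 kcal/mol computed: 0.1 kcal/mol apart, inside the margin.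

How often such an estimate holds was counted on some computed cases of the class; for further cases it may hold less often.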